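`C1CN2[C@H]1[C@@H:4]2[C:6]#[N:5]`

Three atoms make up the ring in which the bonds change at the saddle point: C4, C6 and N5. In the reactant `C1CN2[C@H]1[C@@H:4]2[C:6]#[N:5]` the cyano group is attached through its carbon, C6, to the ring carbon C4, which belongs to a three-membered ring containing the bridgehead nitrogen, itself fused to a four-membered ring. In the product `C1CN2[C@H]1[C@@H:4]2[N+:5]#[C-:6]` the same two-atom unit is attached to C4 through N5, with a formal positive charge on N5 and a formal negative charge on C6. Reading one structure against the other, C6-C4 breaks and N5-C4 forms, and the bicyclic skeleton is drawn the same on both sides. The triple bond between C6 and N5 is drawn as such at both ends of the path.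

The saddle point and the two minima next to it were optimised at B3LYP-D3(BJ)/def2-SVP in the gas phase; every other level treated below is a single point on those structures. Two questions are open for this case. How high is the climb to the saddle point? By how much does that number move when the level is changed while the structures are kept? As to conventions, what follows is electronic energy at B3LYP-D3(BJ)/def2-SVP in the gas phase wherever nothing else is named, with each barrier counted from the minimum at the reactant end of the path.

The shifts come first, taken from the geometry's own level outward. For the dispersion term the calculation gives a shift of its own: at B3LYP-D3(BJ)/def2-SVP, in electronic energy, the D3(BJ) dispersion term moves the barrier, counted from the minimum at the reactant end of the path, by 0.4 kcal/mol, which counts as about the same. Going on to the next level, the calculation finds that in electronic energy in the gas phase, the change from B3LYP-D3(BJ)/def2-SVP to M06-2X/def2-TZVP//B3LYP-D3(BJ)/def2-SVP lowers the barrier, counted from the minimum at the reactant end of the path, by 3.6 kcal/mol. For the remaining level the calculation finds that in electronic energy in the gas phase, the change from B3LYP-D3(BJ)/def2-SVP to ωB97M-V/def2-TZVP//B3LYP-D3(BJ)/def2-SVP lowers the barrier, counted from the minimum at the reactant end of the path, by 4.2 kcal/mol. What is shown by these shifts concerns these levels and this one saddle point only.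

The barriers themselves come next, in the same order of levels. According to the calculations, keeping the structures of the saddle point and of the minima on both sides as B3LYP-D3(BJ)/def2-SVP gave them, the barrier in electronic energy above the minimum at the reactant end of the path in the gas phase is 61.6 kcal/mol at B3LYP-D3(BJ)/def2-SVP, 62.1 kcal/mol at B3LYP/def2-SVP, 58.0 kcal/mol at M06-2X/def2-TZVP and 57.4 kcal/mol at ωB97M-V/def2-TZVP.

The energy difference between the nitrile end and the isocyanide end of the path is a separate matter. At the geometry's own level the calculation gives a reaction energy of 18.6 kcal/mol in electronic energy between the minima at the two ends of the path at B3LYP-D3(BJ)/def2-SVP in the gas phase. With the dispersion term left out it gives a reaction energy of 18.9 kcal/mol in electronic energy between the minima at the two ends of the path at B3LYP/def2-SVP//B3LYP-D3(BJ)/def2-SVP in the gas phase. The next single point yields a reaction energy of 18.9 kcal/mol in electronic energy between the minima at the two ends of the path at M06-2X/def2-TZVP//B3LYP-D3(BJ)/def2-SVP in the gas phase. The final single point yields a reaction energy of 19.1 kcal/mol in electronic energy between the minima at the two ends of the path at ωB97M-V/def2-TZVP//B3LYP-D3(BJ)/def2-SVP in the gas phase.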